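The forecaster pictured a ring of six reacting atoms in which two hydrogen atoms are handed from the aldehyde to the alkene. The drawn structures set the task. The reactants are `O=C[CH2:1][CH3:6]` and `C[C:8](C)=[CH2:7]`, the products `O=C[CH:1]=[CH2:6]` and `C[CH:8](C)[CH3:7]`. Between reactants and products H1-C1 breaks and H6-C6 breaks, while C8-H1 forms and C7-H6 forms. C1-C6 rises to a double bond, and C8-C7 drops to a single bond.

On the balance of the two sides, the forecaster reasoned that saturating one double bond should repay about what creating the other costs. It therefore expected a step with almost no energy change. From that the forecaster inferred that the transition state should be central, with the changing bonds at intermediate lengths. The forecaster judged the hydrogen on the carbon next to the carbonyl group to be the one more readily given up, and it thought that the methyl hydrogen H6 would stay closer to C6. On the accepting side the forecaster thought that the carbon bearing two methyl groups would be the harder one to reach, so that the new bond from C8 to H1 should be the longer of the two forming bonds. On the barrier, the forecaster argued that two strong bonds from carbon to hydrogen would have to stretch at once, and it expected that no charge would build up to ease this, so the height should be considerable.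

Now the saddle point of the calculation. Its geometry shows 1.27 Å for C8-H1 and 1.50 Å for C7-H6 and 1.53 Å for H1-C1 and 1.25 Å for H6-C6 at the transition state. The forecast that C8-H1 would be the longer of the two forming bonds does not hold. A word on terms: by bond order is meant the Wiberg bond order in the IAO basis, by charge the IAO charge, at B3LYP-D3(BJ)/def2-SVP on the data set's geometries. For the hydrogen H1 the calculation gives a bond order of 0.56 for C8-H1 at the transition state and a bond order of 0.33 for H1-C1. For the hydrogen H6 it gives a bond order of 0.35 for C7-H6 and a bond order of 0.60 for H6-C6. Within the forming pair, at the transition state, C7-H6 is less advanced than C8-H1; within the breaking pair, at the transition state, H1-C1 is further along than H6-C6. Over all four, on average the four forming and breaking bonds stand at 50% of their change in bond order at the transition state, and the calculation gives a synchronicity of 0.83 at the transition state. The two hydrogens carry a charge of 0.14 e on H1 at the transition state and a charge of 0.13 e on H6.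

The energies need a convention: barriers are counted from the separate reactants, each as the data set optimised it on its own; unless something else is named they are given in electronic energy, in the gas phase, at B3LYP-D3/TZVP. The RGD1 data set reports no path followed from this saddle point at a DFT level; it assigned the saddle point to this reaction with a trained classifier; the energies, at B3LYP-D3/TZVP, are the set's own, and the bond orders and charges are ours, at B3LYP-D3(BJ)/def2-SVP on the set's geometries. The calculation gives a 43.6 kcal/mol barrier in electronic energy at B3LYP-D3/TZVP in the gas phase (above the separate reactants, each as the data set optimised it on its own). For the way back it gives a 42.9 kcal/mol reverse barrier in electronic energy at B3LYP-D3/TZVP in the gas phase (above the separate products, each as the data set optimised it on its own). Between the two sides the calculation gives a reaction energy in electronic energy at B3LYP-D3/TZVP in the gas phase (between the molecules of the two sides, each as the data set optimised it on its own) that comes to 0.7 kcal/mol.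

The verdicts can be taken item by item. On the position of the saddle point: the blind forecast that the transition state would be central holds: this is a central transition state. On the height: the blind forecast of 47.0 kcal/mol for the barrier in electronic energy at B3LYP-D3/TZVP in the gas phase (above the separate reactants, each as the data set optimised it on its own) lies 3.4 kcal/mol over the calculated value. On the forming bond at the carbon with two methyl groups: the blind forecast of 1.48 Å for C8-H1 at the transition state is 0.21 Å longer than the calculated value. On the breaking bond at the methyl carbon of the aldehyde: the forecast of 1.38 Å for H6-C6 is 0.13 Å longer than the calculated value and counts as a hit.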